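The nitrile oxide `[O-:5][N+:6]#[C:9]c1cccc(Cl)c1` carries its reacting unit on a benzene ring: C9 is bonded to a ring carbon that stands meta to the chlorine, N6 bears the formal positive charge, and O5, at the end of the chain, bears the negative one. The other reactant, `[CH:2]1=[CH:7]C1`, is a ring of three carbons in which C7 and C2 share the double bond and both are joined to the same methylene carbon. With labels the reaction is written `Clc1cccc([C:9]#[N+:6][O-:5])c1.C1[CH:7]=[CH:2]1>>Clc1cccc([C:9]2=[N:6][O:5][C@H:2]3C[C@@H:7]23)c1`. In the product `Clc1cccc([C:9]2=[N:6][O:5][C@H:2]3C[C@@H:7]23)c1` C9 is attached to C7 and O5 to C2, so a ring of five atoms has been fused onto the ring of three, and the formal charges are gone. Two bonds form, C9-C7 and O5-C2. The triple bond C9-N6 drops to a double bond, and C7-C2 drops to a single bond. At the saddle point the reacting atoms C9, N6, O5, C2 and C7 make up a ring of five atoms.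

The drawings leave several things open. Do the bond changes come in one sweep or in separate phases? Where on the path does the energy maximum lie? How high is it? How do the two new bonds stand at points beyond it?

Any word on bond progress needs a definition: the charges are IAO charges and the bond orders are of Wiberg's kind, in the IAO basis. On the course of the changes, along the path the bonds change in one stage. As for the location of the maximum, the transition state lies at 23% of the stretch of the path in which the bonds change; judged by how far the bond changes have come, the transition state is early.

The height needs a convention as well: barriers are counted from the complex of the two partners; unless something else is named they are given in electronic energy, in the gas phase, at B3LYP-D3(BJ)/def2-SVP. The path's own maximum amounts to a 10.3 kcal/mol barrier in electronic energy above the complex of the two partners at B3LYP-D3(BJ)/def2-SVP in the gas phase. A single-point energy on the same geometries yields a 13.0 kcal/mol barrier in electronic energy above the complex of the two partners at ωB97M-V/def2-TZVP//B3LYP-D3(BJ)/def2-SVP in the gas phase.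

Beyond the saddle point the things to watch are the two contacts between the partners, carbon to carbon at one end of the nitrile oxide unit and oxygen to carbon at the other. Each has its own midpoint of change. For the carbon-carbon contact, C9-C7 is half changed at 41% of the stretch of the path in which the bonds change. For the oxygen-carbon contact, O5-C2 is half changed at 51% of that stretch. A point of the path close to these marks gives lengths, bond orders and energy side by side: 52% into the stretch of the path in which the bonds change, the electronic energy at B3LYP-D3(BJ)/def2-SVP in the gas phase stands at 3.9 kcal/mol below the complex of the two partners; C9-C7 is 1.90 Å long (bond order 0.70), O5-C2 is 2.16 Å long (0.49).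

What remains is the product end, where the new ring of five atoms is to be compared with its drawn form, in which both contacts are ordinary single bonds. There, 98% into that stretch the energy stands at -55.8 kcal/mol; C9-C7 is 1.54 Å long (bond order 0.99), O5-C2 is 1.57 Å long (0.88).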